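Groups first: in the alcohol `C[C@H:6](C1CCC1)[OH:1]`, the carbinol carbon C6 carries a methyl group, a cyclobutyl ring, the oxygen O1 and the hydrogen H6, and O1 carries the hydrogen H1. The ring in this alcohol holds four carbon atoms, and it is joined to the carbinol carbon through a ring carbon that bears one hydrogen. The partner is the imine `C[N:5]=[CH2:7]`, made from formaldehyde and methylamine. Its carbon C7 is a bare methylene end, with nothing on it but hydrogens and the double bond to N5, and N5 bears a methyl group. The alcohol hands over both of its named hydrogens. H6-C6 breaks and H6-C7 forms, carbon to carbon, while O1-H1 breaks and H1-N5 forms, oxygen to nitrogen. C6-O1 rises to a double bond and C7-N5 drops to a single bond. What comes out is the ketone `C[C:6](=[O:1])C1CCC1`, with a carbonyl group at C6, and the secondary amine `C[NH:5][CH3:7]`, in which C7 is a new methyl group on N5 and N5 bears the former H1.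

Of this reaction's class 54 reactions are computed by us and summarised on a card (the numbers of one class's reactions, counted together); each is, as drawn, an uncatalysed transfer of two hydrogens from an alcohol to an imine; all of them pair an alkanol, a primary alcohol, or a secondary alcohol with a methyl group on the carbinol carbon, with an imine of formaldehyde, an N-methyl aldimine of another aldehyde or an imine of acetone; each holds 7 to 11 non-hydrogen atoms in all. At ωB97M-V/def2-TZVP//B3LYP-D3(BJ)/def2-SVP in the gas phase, all energies are electronic; a barrier counts from the separated molecules. With 29.4 kcal/mol as their median, eight of ten of the card's barriers fall between 28.1 kcal/mol and 31.3 kcal/mol. The card's test on itself: each member is left out in turn and given the median of the others; the mean absolute error is 1.0 kcal/mol, and 85% of the estimates lie within two kcal/mol. Left out in its turn, this reaction is given 29.5 kcal/mol. The calculation on this reaction itself puts the barrier at 26.7 kcal/mol. Held against the range that eight in ten of the card's barriers fill, this barrier lies under its lower end. The estimate missed by 2.8 kcal/mol, too high; that is larger than the card's mean error of 1.0 kcal/mol. At the saddle point, in eight of ten of the card's reactions H6-C7 measures between 1.51 Å and 1.54 Å; the card's estimate is 1.53 Å, the calculated length 1.52 Å; in eight of ten of the card's reactions H1-N5 measures between 1.10 Å and 1.16 Å; the card's estimate is 1.14 Å, the calculated length 1.17 Å; in eight of ten of the card's reactions H6-C6 measures between 1.26 Å and 1.29 Å; the card's estimate is 1.28 Å, the calculated length 1.27 Å; in eight of ten of the card's reactions O1-H1 measures between 1.32 Å and 1.47 Å; the card's estimate is 1.38 Å, the calculated length 1.32 Å.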